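In `CC(=O)/[CH:9]=[N+:6](/C)[O-:4].CCN(C)[C:1]#[N:2]>>CCN(C)[C:1]1=[N:2][C@@H:9](C(C)=O)[N:6](C)[O:4]1`, two bonds have to be made: C9-N2 joins the carbon of the nitrone to the nitrogen of the cyano group, and O4-C1 joins the oxygen of the nitrone to the cyano carbon. C9-N6 drops to a single bond. N2-C1, drawn triple on the left, stands double on the right. The product carries a five-membered ring of C1, N2, C9, N6 and O4.

As drawn, from left to right, this step is a 1,3-dipolar cycloaddition of a nitrone to a cyano group.

Where do the structures of this path come from? The saddle point and the minima on both sides were optimised at B3LYP-D3(BJ)/def2-SVP in the gas phase, and every other level in this text is a single point on those geometries. At the saddle point the reacting atoms form a ring of five atoms, and the carbonyl of the acetyl group is s-trans to the reacting C9-N6 double bond.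

How high is that saddle point, and what separates the two sides? Unless the sentence names something else, read every energy as electronic energy at B3LYP-D3(BJ)/def2-SVP in the gas phase and every barrier as measured from the separated molecules. The calculation puts the step at an 8.6 kcal/mol barrier in electronic energy above the separated molecules at B3LYP-D3(BJ)/def2-SVP in the gas phase. Between reactants and product stands a reaction energy of -32.3 kcal/mol in electronic energy between the separate, relaxed molecules of the two sides at B3LYP-D3(BJ)/def2-SVP in the gas phase.

What happens to these two numbers when the basis set alone is exchanged, at B3LYP-D3(BJ)/6-31G(d)? The step then has an 8.8 kcal/mol barrier in electronic energy above the separated molecules at B3LYP-D3(BJ)/6-31G(d)//B3LYP-D3(BJ)/def2-SVP in the gas phase. For the two sides there is a reaction energy of -32.1 kcal/mol in electronic energy between the separate, relaxed molecules of the two sides at B3LYP-D3(BJ)/6-31G(d)//B3LYP-D3(BJ)/def2-SVP in the gas phase. With B3LYP-D3(BJ)/def2-SVP as the reference, B3LYP-D3(BJ)/6-31G(d)//B3LYP-D3(BJ)/def2-SVP moves the barrier, counted from the separated molecules, by no more than 0.2 kcal/mol, in electronic energy in the gas phase: the two values count as about the same.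

The basis set stays for the next question: what does B3LYP/6-31G(d) give? Here the saddle point stands at a 16.7 kcal/mol barrier in electronic energy above the separated molecules at B3LYP/6-31G(d)//B3LYP-D3(BJ)/def2-SVP in the gas phase. The two sides are separated by a reaction energy of -25.4 kcal/mol in electronic energy between the separate, relaxed molecules of the two sides at B3LYP/6-31G(d)//B3LYP-D3(BJ)/def2-SVP in the gas phase. With B3LYP-D3(BJ)/def2-SVP as the reference, B3LYP/6-31G(d)//B3LYP-D3(BJ)/def2-SVP gives a barrier, counted from the separated molecules, that is 8.1 kcal/mol higher, in electronic energy in the gas phase.

Now another functional and another basis set at once: what comes from M06-2X/def2-TZVP? These single points yield a 13.2 kcal/mol barrier in electronic energy above the separated molecules at M06-2X/def2-TZVP//B3LYP-D3(BJ)/def2-SVP in the gas phase. The product side comes with a reaction energy of -33.6 kcal/mol in electronic energy between the separate, relaxed molecules of the two sides at M06-2X/def2-TZVP//B3LYP-D3(BJ)/def2-SVP in the gas phase. With B3LYP-D3(BJ)/def2-SVP as the reference, M06-2X/def2-TZVP//B3LYP-D3(BJ)/def2-SVP gives a barrier, counted from the separated molecules, that is 4.6 kcal/mol higher, in electronic energy in the gas phase.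

With that basis set kept, what does ωB97M-V/def2-TZVP make of the same structures? The answer for the saddle point is an 11.4 kcal/mol barrier in electronic energy above the separated molecules at ωB97M-V/def2-TZVP//B3LYP-D3(BJ)/def2-SVP in the gas phase. For the whole step it is a reaction energy of -36.2 kcal/mol in electronic energy between the separate, relaxed molecules of the two sides at ωB97M-V/def2-TZVP//B3LYP-D3(BJ)/def2-SVP in the gas phase. With B3LYP-D3(BJ)/def2-SVP as the reference, ωB97M-V/def2-TZVP//B3LYP-D3(BJ)/def2-SVP gives a barrier, counted from the separated molecules, that is 2.8 kcal/mol higher, in electronic energy in the gas phase.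

One level remains, ωB97X-D/6-311+G(d,p): what are its numbers for this saddle point and this product? The computed step has a 13.9 kcal/mol barrier in electronic energy above the separated molecules at ωB97X-D/6-311+G(d,p)//B3LYP-D3(BJ)/def2-SVP in the gas phase. Its two sides show a reaction energy of -32.8 kcal/mol in electronic energy between the separate, relaxed molecules of the two sides at ωB97X-D/6-311+G(d,p)//B3LYP-D3(BJ)/def2-SVP in the gas phase. With B3LYP-D3(BJ)/def2-SVP as the reference, ωB97X-D/6-311+G(d,p)//B3LYP-D3(BJ)/def2-SVP gives a barrier, counted from the separated molecules, that is 5.3 kcal/mol higher, in electronic energy in the gas phase.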